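Which bonds have to be made and broken in `C=C[C:9]#[N+:7][O-:4].COC[C:8](C)=[S:5]>>C=C[C:9]1=[N:7][O:4][C@:8](C)(COC)[S:5]1`?

The step drawn here, read from left to right, is a 1,3-dipolar cycloaddition of a nitrile oxide to a thiocarbonyl group.

Two bonds have to be made. C9-S5 forms, joining the nitrile carbon to the sulfur, and O4-C8 forms, joining the oxide oxygen to the thiocarbonyl carbon.

What has to give way on the reactant side? No pair of atoms joined there ends up apart. The triple bond C9-N7 is drawn as a double bond on the product side, and S5-C8 drops to a single bond.

What are the two molecules that meet? `C=C[C:9]#[N+:7][O-:4]` is the nitrile oxide, a chain of C9, N7 and O4 with a formal positive charge on N7 and a formal negative charge on O4. A vinyl group sits on C9. `COC[C:8](C)=[S:5]` is the thiocarbonyl compound, and its carbon C8 bears a methyl group and a methoxymethyl group.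

What stands on the product side? `C=C[C:9]1=[N:7][O:4][C@:8](C)(COC)[S:5]1` is one neutral molecule with a five-membered ring, made up of C9, N7, O4, C8 and S5. Neither N7 nor O4 carries a formal charge there. C8 is now a stereocentre with four different groups on it, and it is drawn as a single configuration.

Throughout this class two molecules become one; geometries, harmonic frequencies and energies are all computed at B3LYP-D3(BJ)/def2-SVP in the gas phase; a reaction energy here is the product side's energy less the reactant side's, taken between the separate, relaxed molecules of the two sides; free energies are for ideal gases at 298.15 K, each species at 1 atm.

The electronic reaction energy of this step, -42.1 kcal/mol, becomes -25.0 kcal/mol in free energy: the correction amounts to +17.1 kcal/mol.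

Two molecules end as one, so free motion has turned into vibration: the entropy term alone comes to +15.1 kcal/mol; beside the entropy term stands +2.0 kcal/mol of zero-point energy and thermal enthalpy.

Whatever the class, over 22,021 computed steps in which two molecules become one, the largest with 28 non-hydrogen atoms, around a median of +18.1 kcal/mol, four in five of the corrections lie from +16.1 kcal/mol to +19.7 kcal/mol; without a class to go by, the estimate is the electronic reaction energy plus 18.1 kcal/mol, give or take 2.0 kcal/mol. That margin comes from the classes counted, most of them cycloadditions, and does not hold for every class: many steps that join two molecules add only about 15 kcal/mol.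

Counting this class alone, 71 steps give a median correction of +16.5 kcal/mol, four in five between +15.3 kcal/mol and +18.0 kcal/mol; the step told here stands inside that range.

For a further step of the class: add 16.5 kcal/mol to its electronic reaction energy to obtain the one in free energy; margin 1.5 kcal/mol (how far that range reaches from its median); the two margins come from how far the corrections scatter; the error of the level itself is in neither.

On this step the coarser rule gives -24.0 kcal/mol against -25.0 kcal/mol computed: 1.0 kcal/mol apart, inside the coarser rule's margin of 2.0 kcal/mol.

By the class's median, -42.1 kcal/mol plus 16.5 kcal/mol, the estimate for this step is -25.6 kcal/mol: a gap of 0.6 kcal/mol to the computed -25.0 kcal/mol, inside the class's margin of 1.5 kcal/mol; on this step the class's rule is the closer of the two. B3LYP-D3(BJ)/def2-SVP puts this step's electronic reaction energy too high: on the same geometries ωB97M-V/def2-TZVP gives -49.6 kcal/mol.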